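`C/[C:7](=[N:8]\c1ccoc1)[O:2][c:4]1ccccc1`

C7 is the hub of the reactant: it carries a methyl group, a double bond to N8 and a single bond to O2. O2 leads on to C4, a carbon of a phenyl ring. N8 carries a furan ring, joined through a ring carbon that has no bond to the ring oxygen. The step as drawn is `C/[C:7](=[N:8]\c1ccoc1)[O:2][c:4]1ccccc1>>C[C:7]([N:8](c1ccoc1)[c:4]1ccccc1)=[O:2]`.

What differs between the two sides? The phenyl group has changed its host. In the product, C4 is bonded to N8, and O2 has C7 as its sole neighbour. N8 now carries three carbons: C7, C4 and the furan ring carbon.

What stays in place? The methyl group remains on C7, and the furan ring remains on N8. The six-membered phenyl ring and the five-membered furan ring are drawn intact on both sides. Neither side bears a formal charge, and the two structures are isomers, with no atom gained or lost.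

Which bonds must change? C4-N8 forms and C4-O2 breaks. These are the only two bonds that appear or vanish. O2-C7 rises to a double bond, and C7-N8 drops to a single bond. The product is therefore an amide, with C7 bearing the methyl group, a double bond to O2 and a single bond to N8.

How are the two ends of the migration related? O2 and N8 are both bonded to C7, so the phenyl group passes between two neighbours of one carbon, and C4 is the atom that exchanges an oxygen partner for a nitrogen partner.

How high is the pass between these two structures?

No structure was relaxed in a solvent: each number there rests on single points at the gas-phase geometries and is set against the gas phase; energies are electronic, at B3LYP-D3(BJ)/def2-SVP, the barrier counted from the minimum at the reactant end of the path; 0.5 kcal/mol or less counts as about the same. The calculation gives this rearrangement a barrier of 41.9 kcal/mol in the gas phase.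

With the conductor-like model, acetonitrile lowers the barrier by 1.2 kcal/mol; toluene lowers it by 0.7 kcal/mol. With SMD, acetonitrile lowers the barrier by 1.6 kcal/mol; toluene lowers it by 1.1 kcal/mol. The conductor-like model and SMD lie within 0.5 kcal/mol of each other in the barrier, for each solvent.

The charges are IAO charges. The labelled atoms are C4, the phenyl ring carbon bonded to oxygen in the reactant, O2, the oxygen, C7, the carbon bearing the methyl group, and N8, the nitrogen bearing the furan ring; at them C4-N8 forms, C4-O2 breaks, O2-C7 rises to a double bond and C7-N8 drops to a single bond. At the transition state the labelled atoms bear about as much charge, signs aside, as at the reactant end of the path. Take 100 steps computed alike whose labelled atoms bear about as much charge, signs aside, at the transition state: acetonitrile in the conductor-like model lowers the barrier in 46 of them, leaves it about the same in 36 and raises it in 18; this step is among the 46 with the lower barrier; in SMD acetonitrile lowers this step's barrier.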